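Let us put on the board what the forecaster could see, and what not. It could see the structures, `[H]/[N:1]=[C:5]1\C[C:7](C)=[C:2]1N` and `[H][H]` on the left, `C[CH:7]1C[C:5]([NH2:1])=[C:2]1N` on the right, together with the list of bonds that change. It saw none of the numbers that a calculation gives.

We read the drawings ourselves. N1 is doubly bonded to C5, C5 is singly bonded to C2, and C2 is doubly bonded to C7, which carries the methyl group. In the product C7-Ha and N1-Hb are new bonds, and Ha-Hb is lost. C5-N1 drops to a single bond, C2-C5 rises to a double bond, and C7-C2 drops to a single bond. The reacting atoms N1, C5, C2, C7, Ha and Hb make a ring of six.

Now the forecaster's reasoning. The forecaster pictured dihydrogen bridging the two termini in one cyclic arrangement. It reasoned that the strong bond between the two hydrogens would have to stretch before the new bonds could give anything back, so a costly step was expected. The forecaster thought that the amino and methyl groups push electron density toward the alkene side and, mistakenly, that the nitrogen terminus would be the poorer one; the imine nitrogen is in fact the electron-rich, basic end. It expected Hb to come to N1 with some protic character and Ha to come to C7 with some hydridic character, and it reasoned that this polarisation should bring the barrier under that of a plain diene. The forecaster judged the step to be exothermic and the bond between the hydrogens to be stiff, so it expected a central transition state. The hydrogen-hydrogen bond should there be stretched beyond its resting length but not broken. The forecaster argued that the nitrogen end would engage earlier, so the bond from N1 to Hb should be fairly advanced.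

The energies are electronic energies at B3LYP-D3/TZVP in the gas phase, each side as the set optimised it, each molecule on its own: the energies and the saddle point come from the RGD1 data set, which assigned the saddle point to this reaction with a trained classifier and reports no path followed from it at a DFT level. Ours are the bond orders (Wiberg, IAO basis) and the IAO charges, at B3LYP-D3(BJ)/def2-SVP on the set's geometries.

We look at the geometry of the saddle point, where the calculation gives 1.58 Å for C7-Ha and 1.35 Å for N1-Hb and 1.10 Å for Ha-Hb at the transition state. For the bond orders it gives an Ha-Hb bond order of 0.42, and the bond order of N1-Hb at the transition state, 0.49, is larger than that of C7-Ha, 0.40. On how far the three bonds have come: on average the three forming and breaking bonds stand at 52% of their change in bond order at the transition state. On the polarity at the two hydrogens, the calculation gives Ha with a charge of -0.08 e and Hb with a charge of 0.07 e.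

Next the energies. The calculation gives a barrier of 53.6 kcal/mol above the separate reactants. For the step as a whole it gives a -24.7 kcal/mol reaction energy. For the way back it gives a 78.3 kcal/mol reverse barrier above the product.

Now item by item. On the position of the saddle point: the blind forecast that the transition state would be central holds: this is a central transition state. On the bond to nitrogen: the blind forecast of 1.35 Å for N1-Hb at the transition state is exactly the calculated value and counts as a hit. On the breaking bond: the forecast of 1.02 Å for Ha-Hb is 0.08 Å shorter than the calculated value and counts as a hit. On the height: the blind forecast of 33.0 kcal/mol for the barrier lies 20.6 kcal/mol under the calculated value.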